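Let us put the step on the board: `CC(C)[B:9](C)[CH2:4][C:6]#[N:3]>>CC(C)[B:9](C)[N:3]=[C:6]=[CH2:4]`. Seeing these structures, the forecaster thought of the empty p orbital on B9 and of the lone pair on N3 that could reach it. The step drawn here, read from left to right, is a 1,3 shift of boron from carbon to nitrogen in alpha-boryl nitriles.

Let us read the drawing slowly, atom by atom. On the left, B9 carries a methyl group, an isopropyl group and the methylene carbon C4. C4 is joined to C6, and C6 is joined to N3 by a triple bond. On the right, B9 sits on N3, and the atoms N3, C6 and C4 are linked by two double bonds, with C4 as a methylene end. Boron keeps its methyl group and its isopropyl group on both sides of the arrow. B9-C4 breaks and B9-N3 forms. C4-C6 rises to a double bond, and C6-N3 drops to a double bond.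

What would the saddle point look like? The forecaster reasoned that boron would have to reach both ends at once while the nitrile bent. The forecaster concluded that the breaking bond and the forming bond would both be long there. The forecaster assumed that the alkyl groups on boron would neither help nor hurt much. The forecaster judged the product a fair match in energy for the reactant, with the new bond to nitrogen gaining strength from the lone pair. That match should place the transition state near the middle of the path, and the bridging should set the height of the barrier.

So we have three things to ask of the calculation: how long the two boron bonds are at the saddle point, where that saddle point stands, and how high it is. The path has a single stage.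

We begin with the bond that is lost. The reactant has a B9-C4 distance of 1.60 Å at the reactant end of the path, and the optimised saddle point has a B9-C4 distance of 2.12 Å at the transition state. The forecast of 1.95 Å for B9-C4 proved 0.17 Å too short.

Now for the bond that forms. The product has a B9-N3 distance of 1.40 Å at the product end of the path, and the transition state has a B9-N3 distance of 1.69 Å at the transition state. The forecast of 1.90 Å for B9-N3 proved 0.21 Å too long.

Lengths alone leave us short of a scale for the bonds, so we bring one in. By bond order is meant the Wiberg bond order in the IAO basis, by charge the IAO charge, at B3LYP-D3(BJ)/def2-SVP. The transition state carries a bond order of 0.62 for B9-N3 at the transition state and a bond order of 0.41 for B9-C4. Along the chain we read a bond order of 1.41 for C4-C6 and a bond order of 2.19 for C6-N3. B9-N3 has covered 48% of the way to its product bond order, and B9-C4 has covered 66% of the way to its product bond order. On average the two forming and breaking bonds stand at 57% of their change in bond order, and the calculation assigns a synchronicity of 0.85 at the transition state. Concerning its place on the path, the blind forecast that the transition state would be central holds: the transition state is central.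

Let us write the atoms beside the bonds. Boron shows a charge of 0.36 e on B9 at the reactant end of the path, and then a charge of 0.34 e on B9 at the transition state. The methylene end shows a charge of -0.42 e on C4 at the reactant end of the path, and then a charge of -0.37 e on C4 at the transition state. Nitrogen shows a charge of -0.25 e on N3 at the reactant end of the path, and then a charge of -0.26 e on N3 at the transition state.

That leaves the energy, and we fix our convention on the board. Unless the sentence names something else, read every energy as free energy (low modes after Grimme, 1 M) at ωB97X-D/def2-TZVP on geometries from B3LYP-D3(BJ)/def2-SVP in the gas phase and every barrier as measured from the minimum at the reactant end of the path. For the step as a whole the calculation gives a reaction energy of 0.4 kcal/mol in free energy (low modes after Grimme, 1 M) between the minima at the two ends of the path at ωB97X-D/def2-TZVP//B3LYP-D3(BJ)/def2-SVP in the gas phase. How high is the saddle point? Level after level on the same structures (the saddle point and the minima on both sides, from B3LYP-D3(BJ)/def2-SVP), the barrier in free energy (low modes after Grimme, 1 M) above the minimum at the reactant end of the path in the gas phase reads 27.8 kcal/mol at B3LYP-D3(BJ)/def2-SVP, 28.0 kcal/mol at B3LYP-D3(BJ)/6-31G(d), 29.5 kcal/mol at B3LYP-D3(BJ)/def2-TZVP, 27.6 kcal/mol at M06-2X/6-311+G(d,p) and 29.6 kcal/mol at ωB97X-D/def2-TZVP. The blind forecast of 24.0 kcal/mol for the barrier in free energy (low modes after Grimme, 1 M) above the minimum at the reactant end of the path at ωB97X-D/def2-TZVP//B3LYP-D3(BJ)/def2-SVP in the gas phase proved 5.6 kcal/mol too low.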